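`C[CH:4]=[C:7]=O.CC(C)[CH:6]=[O:9]>>CC(C)[C@H:6]1[C@H:4](C)[C:7](=O)[O:9]1`

`C[CH:4]=[C:7]=O.FC(F)(F)[CH:6]=[O:9]>>C[C@@H:4]1[C:7](=O)[O:9][C@H:6]1C(F)(F)F`

One class holds both reactions shown: taken from left to right as drawn, either one is a [2+2] cycloaddition of a ketene with a carbonyl compound to a beta-lactone.

Both reactions start from the same ketene, in which C7 is double-bonded to C4 and to its oxygen, and C4 carries a methyl group. The second molecule on the left-hand side is in each case an aldehyde with the carbonyl double bond C6-O9: in the isopropyl member C6 carries an isopropyl group, in the trifluoromethyl member a trifluoromethyl group. The right-hand side of each reaction is a single molecule, a four-membered ring of the atoms C4, C7, O9 and C6, with an exocyclic carbonyl oxygen on C7. Two bonds are new on that side, for both members alike: C4-C6 forms between the methyl-bearing ketene carbon and the aldehyde carbon, and C7-O9 forms between the central ketene carbon and the aldehyde oxygen. No pair of bonded atoms is parted, yet C4-C7 drops to a single bond and C6-O9 drops to a single bond. The one group that differs between the members stands directly on C6, an atom whose bonds change: on the left-hand side at the aldehyde carbon, on the right-hand side at the ring carbon bonded to C4 and O9.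

Gas phase and electronic energy are common to the four reaction energies; lower means further towards the negative; at 1.0 kcal/mol or less apart, two reaction energies are too close to call; the structures of reactants and products were optimised once, at B3LYP-D3(BJ)/def2-SVP, and both levels use them; a reaction energy is, for both members, the difference between the separate, relaxed molecules of the two sides, left-hand side subtracted from right-hand side. The reaction energies at B3LYP-D3(BJ)/def2-SVP are -34.4 kcal/mol (the isopropyl member) and -40.9 kcal/mol (the trifluoromethyl member), so that the trifluoromethyl member lies 6.5 kcal/mol lower. At B3LYP-D3(BJ)/def2-TZVP the reaction energy of the isopropyl member is -28.7 kcal/mol and that of the trifluoromethyl member -34.1 kcal/mol; the difference comes to 5.4 kcal/mol, and the lower value belongs to the trifluoromethyl member. Subtracting the isopropyl member's reaction energy from the trifluoromethyl member's gives the energy of a formal exchange: the trifluoromethyl member's reaction forwards, the isopropyl member's backwards. From B3LYP-D3(BJ)/def2-SVP to B3LYP-D3(BJ)/def2-TZVP, +5.7 kcal/mol is the shift of the isopropyl member's reaction energy and +6.8 kcal/mol that of the trifluoromethyl member's; with its sign, the difference is -6.5 kcal/mol before and -5.4 kcal/mol after the change, 1.1 kcal/mol apart. For 461 pairs from 357 reactions of the class, a reaction energy shifts by 6.2 kcal/mol in the median, a difference by 0.4 kcal/mol (sizes only); eight in ten differences change by 1.1 kcal/mol at most; a lower member can be named at B3LYP-D3(BJ)/def2-SVP in 393 pairs: at B3LYP-D3(BJ)/def2-TZVP the same member is lower in 382, the other in none, and the call is too close in 11; this pair was itself counted. Given a further pair from this class, the difference at B3LYP-D3(BJ)/def2-SVP serves as the estimate at B3LYP-D3(BJ)/def2-TZVP, to within 1.1 kcal/mol eight times out of ten; the lower member stays the lower in 382 of 393 pairs that can be ranked; for a single reaction energy the median shift is 6.2 kcal/mol, two times the difference's 0.4 kcal/mol or more; the counts compare one setting with the other and give no verdict on either level. In this pair the difference changes by 1.1 kcal/mol, within the rule's 1.1 kcal/mol; the trifluoromethyl member stays the lower member, at B3LYP-D3(BJ)/def2-SVP and at B3LYP-D3(BJ)/def2-TZVP.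

How often such an estimate holds was counted on some computed cases of the class; for further cases it may hold less often.

On the same geometries the more reliable ωB97M-V/def2-TZVP gives reaction energies of -35.5 kcal/mol for the isopropyl member and -41.1 kcal/mol for the trifluoromethyl member.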